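`C=C/[CH:1]=[N+:9](/C)[O-:4].CO/[CH:2]=[CH:7]/C>>C=C[C@@H:1]1[N:9](C)[O:4][C@@H:2](OC)[C@@H:7]1C`

`C=C/[CH:1]=[N+:9](/C)[O-:4].C/[CH:7]=[CH:2]/C>>C=C[C@H:1]1[N:9](C)[O:4][C@H:2](C)[C@H:7]1C`

Each of the two reactions drawn here, read from left to right, is a 1,3-dipolar cycloaddition of a nitrone to an alkene.

One group separates the two drawings: C2 of the alkene carries a methoxy group in the methoxy member and a methyl group in the methyl member. The rest of the alkene is common to both, with its double bond between C2 and C7 and a methyl group on C7. The nitrone is the same molecule in both members. C1 bears a vinyl group and is double-bonded to N9; N9 carries a methyl group and a formal positive charge; O4 is bonded to N9 and carries a formal negative charge. In both reactions, two new bonds form: C1-C7 and O4-C2. No drawn bond breaks outright. C1-N9 drops to a single bond, and C7-C2 drops to a single bond. The changed group therefore stands directly on an atom that gains a bond. Both products are neutral isoxazolidines, rings of five atoms running O4, N9, C1, C7, C2. Each keeps its vinyl group on C1 and its methyl groups on N9 and C7, and the varied group stays on C2, now next to O4.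

Each structure is the one optimised at B3LYP-D3(BJ)/def2-SVP, whatever the level of its energy; the kind of energy and the medium stay the same throughout: electronic energy, in the gas phase; a gap is called only where it is larger than 1.0 kcal/mol; both members' barriers are counted from the separated molecules. Where a member can go endo or exo, its exo transition state is the one taken; the endo paths are not compared here. Endo and exo go by the alkene's methyl group here, and not by the group that is varied. At B3LYP-D3(BJ)/def2-SVP, the methoxy member has a barrier of 11.8 kcal/mol and the methyl member one of 14.9 kcal/mol, a gap of 3.1 kcal/mol with the methoxy member as the lower. The methoxy member comes to a barrier of 17.0 kcal/mol at ωB97M-V/def2-TZVP, the methyl member to one of 19.7 kcal/mol; the methoxy member's is the lower by 2.7 kcal/mol. The methoxy member's barrier moves by +5.2 kcal/mol from B3LYP-D3(BJ)/def2-SVP to ωB97M-V/def2-TZVP, the methyl member's by +4.8 kcal/mol; the methyl member's barrier less the methoxy member's makes a gap of +3.1 kcal/mol before the change and of +2.7 kcal/mol after, a move of 0.4 kcal/mol. Over 340 counted pairs, made of 432 reactions of this class, a gap moves by 0.6 kcal/mol in the median where a barrier moves by 5.3 kcal/mol (sizes alone), and by 1.0 kcal/mol or less in eight pairs of ten; the order that is called at B3LYP-D3(BJ)/def2-SVP, in 249 pairs, stands at ωB97M-V/def2-TZVP in 214, is turned round in 1 and is too close to call in 34; this pair is among those counted. Should a further pair of this class come up, the gap at ωB97M-V/def2-TZVP is estimated as the gap at B3LYP-D3(BJ)/def2-SVP, plus or minus 1.0 kcal/mol in eight cases of ten; a barrier by itself moves by 5.3 kcal/mol in the median, at least twice as far as a gap (0.6 kcal/mol); the 1.0 kcal/mol comes from the spread of the gaps' moves and says nothing of the error of either level. Worked on this pair: a move of 0.4 kcal/mol, within the allowance of 1.0 kcal/mol; the pair's order holds: the methoxy member has the lower barrier at B3LYP-D3(BJ)/def2-SVP and at ωB97M-V/def2-TZVP.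

How often such an estimate holds was counted on some computed cases of the class; for further cases it may hold less often.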